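The forecaster judged the left-hand structure to be a strongly nucleophilic dipole with no electron-withdrawing group. The reaction as drawn is `C/[N+:6]([CH2-:9])=[CH:7]/C.COC(=O)OC[C:5]#[CH:4]>>COC(=O)OC[C:5]1=[CH:4][C@H:7](C)[N:6](C)[CH2:9]1`. As drawn, from left to right, this step is a 1,3-dipolar cycloaddition of an azomethine ylide to an alkyne. Partner A is `[CH2-:9]/[N+:6](C)=[CH:7]\C`, which bears N6, C7 and C9, and partner B is `[CH:4]#[C:5]COC(=O)OC`, which bears C4 and C5. In partner A, N6 carries a methyl group and stands between C9, a methylene end, and C7, which carries a methyl group and a hydrogen. In partner B, C4 is the terminal carbon of the triple bond, and C5 carries the methylene linker to the carbonate group. Two new bonds form, C7-C4 and C9-C5. The product is a five-membered ring that contains N6, and C4 and C5 remain joined by a double bond in it, while the C7-N6 double bond drops to a single bond.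

The forecaster reasoned that the alkyne would be only weakly activated, with the carbonate group pulling inductively through the linker. It judged that the dipole would control the reaction. The forecaster reasoned that the filled frontier orbital would be large on C9, the less hindered terminus. It concluded that C9-C5 would be the shorter of the two forming bonds at the transition state. It expected C7-C4 to be held back by the methyl group on C7, which should also lower the orbital coefficient at that terminus. The forecaster expected a low barrier, since such a dipole should lose little in distortion before the stabilising orbital interaction takes over. It concluded that the low barrier, a strongly exothermic ring closure and forming bonds still beyond bonding distance would make for an early transition state.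

The calculation locates a transition state with a single imaginary frequency of 262i cm-1. The path has a single stage. Geometry comes next, beginning at the methyl-bearing terminus of the dipole, where the optimised structure has C7-C4 measuring 2.47 Å at the transition state; the forecast of 2.40 Å for C7-C4 proved 0.07 Å too short, which counts as a hit. At the methylene terminus the same structure has C9-C5 measuring 2.56 Å; the forecast of 2.25 Å for C9-C5 proved 0.31 Å too short. Set side by side, C7-C4 at the transition state, 2.47 Å, is shorter than C9-C5, 2.56 Å. The forecast that C9-C5 would be the shorter forming bond does not hold. For comparison, the finished ring has C7-C4 measuring 1.51 Å at the product end of the path and C9-C5 measuring 1.51 Å. The motion that carries the system across the saddle point involves both termini: of the stretching of the two forming bonds in the imaginary mode, C7-C4 makes up 56%, and of the stretching of the two forming bonds in the imaginary mode, C9-C5 makes up 44%.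

The frontier orbitals offer a further view of the two molecules. Partner A has the HOMO of partner A at -4.1 eV at B3LYP-D3(BJ)/def2-SVP, and partner B has the HOMO of partner B at -7.7 eV at B3LYP-D3(BJ)/def2-SVP. Pairing each filled orbital with the empty orbital of the other molecule, the gap from the HOMO of partner B to the LUMO of partner A at B3LYP-D3(BJ)/def2-SVP, 7.9 eV, is larger than the gap from the HOMO of partner A to the LUMO of partner B at B3LYP-D3(BJ)/def2-SVP, 4.4 eV.

Now for the energies of the step. To begin with, what follows is electronic energy at ωB97M-V/def2-TZVP on geometries from B3LYP-D3(BJ)/def2-SVP in the gas phase, with each barrier counted from the complex of the two partners, wherever nothing else is named. Between the two ends of the step the calculation has a reaction energy of -81.6 kcal/mol in electronic energy between the minima at the two ends of the path at ωB97M-V/def2-TZVP//B3LYP-D3(BJ)/def2-SVP in the gas phase. The price of deforming the two molecules to their transition-state shapes is the next question, and the electronic distortion energy of partner A at B3LYP-D3(BJ)/def2-SVP in the gas phase, 5.6 kcal/mol, and that of partner B, 5.8 kcal/mol, are about the same. On the other side of the ledger stands an electronic interaction energy of -16.0 kcal/mol between the two distorted partners at the transition state at B3LYP-D3(BJ)/def2-SVP in the gas phase. The climb itself comes out as a 4.5 kcal/mol barrier in electronic energy above the complex of the two partners at ωB97M-V/def2-TZVP//B3LYP-D3(BJ)/def2-SVP in the gas phase. The blind forecast of 9.0 kcal/mol for the barrier in electronic energy above the complex of the two partners at ωB97M-V/def2-TZVP//B3LYP-D3(BJ)/def2-SVP in the gas phase proved 4.5 kcal/mol too high.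

There remains the look of the transition state, which the electronic structure can describe. Here by bond order is meant the Wiberg bond order in the IAO basis, by charge the IAO charge, at B3LYP-D3(BJ)/def2-SVP. The two forming bonds appear with C7-C4 with a bond order of 0.21 at the transition state and C9-C5 with a bond order of 0.19. Within the dipole and the alkyne, the calculation has C7-N6 with a bond order of 1.34, C9-N6 with a bond order of 1.33 and C4-C5 with a bond order of 2.63. As for the progress of each forming bond, C7-C4 has covered 20% of the way to its product bond order, and C9-C5 has covered 18% of the way to its product bond order. Averaging the pair, the two forming bonds have made 19% of their change in bond order on average. The blind forecast that the transition state would be early holds: this is an early transition state.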